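The forecaster had the drawing of the reaction and the list of bonds that change in front of it, and it saw the level and the medium; what it lacked was every number of the calculation. The drawing is `C[C:9](N)=[O:2].[H]/N=[CH:5]/[CH2:8]N>>[H]/N=[CH:5]/[O:2][C:9](C)(N)[CH2:8]N`. Partner A is `[H]/N=[CH:5]/[CH2:8]N`, which bears C5 and C8, and partner B is `C[C:9](N)=[O:2]`, which bears O2 and C9. What can be read off is this: C8-C5 breaks, C8-C9 and C5-O2 form, and C9-O2 drops to a single bond. The reacting atoms C5, O2, C9 and C8 make up a ring of four atoms at the transition state.

From that much, what could be reasoned? The forecaster reasoned that such a ring would allow poor orbital overlap along the path. It reasoned that the transition state would have to stretch one bond, pull O2 onto C5 and bring C8 toward C9 in one motion. The forecaster concluded that the barrier would have to pay for all three demands at once. The forecaster expected C8-C5 to be strongly elongated and C5-O2 to be already short. The forecaster thought the rearrangement would be endothermic with large bond reorganisation, and that the transition state would lie late, closer to the product.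

What has to be known before anything else is the height of the climb. Unless something else is named, an energy here is an electronic energy at ωB97M-V/def2-TZVP on geometries from B3LYP-D3(BJ)/def2-SVP in the gas phase, and a barrier is counted from the complex of the two partners. The barrier in electronic energy above the complex of the two partners in the gas phase, always with the saddle point and the minima on both sides as optimised at B3LYP-D3(BJ)/def2-SVP, comes to 89.8 kcal/mol at B3LYP-D3(BJ)/def2-SVP, 90.0 kcal/mol at M06-2X/def2-TZVP and 91.7 kcal/mol at ωB97M-V/def2-TZVP. The blind forecast of 62.0 kcal/mol for the barrier in electronic energy above the complex of the two partners at ωB97M-V/def2-TZVP//B3LYP-D3(BJ)/def2-SVP in the gas phase lies 29.7 kcal/mol under the calculated value.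

A sceptic next asks about the balance between the two ends of the path, and there the calculation places a 12.6 kcal/mol reaction energy in electronic energy between the minima at the two ends of the path at ωB97M-V/def2-TZVP//B3LYP-D3(BJ)/def2-SVP in the gas phase. Which partner pays for the change of shape? The electronic distortion energy of partner B at B3LYP-D3(BJ)/def2-SVP in the gas phase, 13.1 kcal/mol, is smaller than that of partner A, 95.7 kcal/mol. Against that distortion stands an electronic interaction energy of -30.5 kcal/mol between the two distorted partners at the transition state at B3LYP-D3(BJ)/def2-SVP in the gas phase. Is any intermediate met on the way? The path has a single stage.

So what does the saddle point look like? Start with the bond that breaks. For C8-C5 the optimised structures have C8-C5 at 1.50 Å at the reactant end of the path and C8-C5 at 2.08 Å at the transition state. The forecast of 2.05 Å for C8-C5 is 0.03 Å shorter than the calculated value and counts as a hit.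

Now the new bond to oxygen, where the computed path gives C5-O2 at 1.33 Å at the product end of the path and C5-O2 at 1.47 Å at the transition state. The forecast of 1.95 Å for C5-O2 is 0.48 Å longer than the calculated value.

That leaves the new carbon-carbon bond, with C8-C9 at 2.46 Å and C8-C9 at 1.55 Å at the product end of the path.

Lengths are one measure; what of electrons? Bond orders are Wiberg bond orders in the IAO basis and charges are IAO charges, at B3LYP-D3(BJ)/def2-SVP. Does charge pass between the partners at all? Partner A has taken up 0.34 e of charge at the transition state, and partner B has given up 0.34 e of charge at the transition state. Which atoms show it? Oxygen carries -0.51 e on O2 at the reactant end of the path and -0.35 e on O2 at the transition state. The migrating carbon carries -0.14 e on C8 at the reactant end of the path and -0.32 e on C8 at the transition state. And which pair of frontier orbitals lies closer? The gap from the HOMO of partner A to the LUMO of partner B at B3LYP-D3(BJ)/def2-SVP, 7.3 eV, is larger than the gap from the HOMO of partner B to the LUMO of partner A at B3LYP-D3(BJ)/def2-SVP, 6.6 eV.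

One question remains: how far has each bond come at the top of the climb? The saddle point has a bond order of 0.79 for C5-O2 at the transition state, a bond order of 0.46 for C8-C5 and a bond order of 0.18 for C8-C9. C5-O2 has made 69% of its change in bond order, and C8-C5 has made 54% of its change in bond order. C8-C9 has made 19% of its change in bond order. The three forming and breaking bonds have made 47% of their change in bond order on average. The blind forecast that the transition state would be late does not hold: this is a central transition state.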